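Which bonds have to be made and broken to get from the two molecules to the ring in `CN(C)C(=O)[CH:8]=[N+:4]=[N-:1].FC(F)[C:3]#[CH:5]>>CN(C)C(=O)[C@H:8]1[N:4]=[N:1][CH:5]=[C:3]1C(F)F`?

C8-C3 and N1-C5 are the two bonds to make, and nothing breaks outright. The step drawn here, read from left to right, is a 1,3-dipolar cycloaddition of a diazo compound to an alkyne. On the left stand two molecules. The diazo compound `CN(C)C(=O)[CH:8]=[N+:4]=[N-:1]` has a carbon, C8, that carries one hydrogen and a dimethylamide group. C8 is double-bonded to N4, and N4 is double-bonded to the terminal N1; N4 has a formal plus charge and N1 a formal minus charge. The alkyne `[CH:5]#[C:3]C(F)F` has its triple bond between C3 and C5: C5 is the terminal carbon with its hydrogen, and C3 carries the difluoromethyl group. On the right stands one molecule, `CN(C)C(=O)[C@H:8]1[N:4]=[N:1][CH:5]=[C:3]1C(F)F`, a five-membered ring of three carbons and two nitrogens with no formal charges. C8-N4 drops to a single bond, and C3-C5 drops to a double bond. N4 and N1 are joined by a double bond in the ring. C8 is now a stereocentre, bonded to four different partners: hydrogen, the dimethylamide group, N4 and C3.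

By reaction energy is meant the difference between the separate, relaxed molecules of the two sides; the two levels differ in how the energy is computed, not in the structures: the geometries are those of B3LYP-D3(BJ)/def2-SVP; all energies are electronic energies in the gas phase. At B3LYP-D3(BJ)/def2-SVP this step's reaction energy is -55.9 kcal/mol; at B3LYP-D3(BJ)/def2-TZVP it is -48.4 kcal/mol, a shift of +7.5 kcal/mol. In this class, with 479 steps counted, the median shift is +5.4 kcal/mol, with eight of ten between +4.5 kcal/mol and +7.5 kcal/mol; this step is among those counted and lies at the upper end of that span. For a further step of this class, its reaction energy at B3LYP-D3(BJ)/def2-SVP plus 5.4 kcal/mol stands for the one at B3LYP-D3(BJ)/def2-TZVP; 2.1 kcal/mol is the margin (how far that span reaches from its median); the margin is on the shift between the two levels alone, not on how accurate either level is. On this step: -55.9 kcal/mol plus 5.4 kcal/mol gives -50.5 kcal/mol; at B3LYP-D3(BJ)/def2-TZVP the calculation gives -48.4 kcal/mol, 2.1 kcal/mol away, inside the margin.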